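At the reactant end of the path stand the two partners, and nothing has yet been joined. The whole change is drawn as `O=[C:5]=[C:8](F)F.CC(C)(C1CC1)[C:6]#[CH:7]>>CC(C)(C1CC1)[C:6]1=[CH:7][C:5](=O)[C:8]1(F)F`.

As drawn, from left to right, this step is a [2+2] cycloaddition of a ketene with an alkyne to a cyclobutenone.

Start with the ketene, `O=[C:5]=[C:8](F)F`. C5 is doubly bonded to the oxygen and also doubly bonded to C8, and C8 carries the two fluorines. The alkyne, `CC(C)(C1CC1)[C:6]#[CH:7]`, has a triple bond between C6 and C7. C7 is the terminal carbon and keeps its hydrogen, while C6 carries a quaternary carbon with two methyl groups and a cyclopropyl ring.

The product, `CC(C)([C:6]1=[CH:7][C:5](=O)[C:8]1(F)F)C1CC1`, holds a four-membered ring with a carbonyl group and a ring double bond. Reading the labels across the arrow, two bonds form: C5-C7 and C8-C6. Each of them joins a ketene carbon to an alkyne carbon, so the drawn product pairs the carbonyl carbon with the terminal carbon, and the fluorine-bearing carbon with the substituted one. C8-C5 drops to a single bond. C7-C6, triple in the alkyne, is a double bond in the ring. C5 keeps its oxygen and C8 its two fluorines.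

For the energies that come next, here the level is B3LYP-D3(BJ)/def2-SVP in the gas phase, energies are told in electronic energy and a barrier is measured from the complex of the two partners, save where something else is named. For the bonds, the charges are IAO charges and the bond orders are of Wiberg's kind, in the IAO basis.

Where on the path does the transition state lie? The transition state is reached at 16% of the stretch of the path in which the bonds change. In bond orders, at the transition state the two forming bonds stand, on average, at 21% of their change in bond order; under 40% counts as early and over 60% as late, so it is early; the per cent of the stretch measures something else, the place on the way.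

How high does that saddle point stand? The calculation finds a 6.2 kcal/mol barrier at B3LYP-D3(BJ)/def2-SVP in the gas phase, in electronic energy, above the complex of the two partners. Beside it stands an 8.9 kcal/mol barrier at ωB97M-V/def2-TZVP//B3LYP-D3(BJ)/def2-SVP in the gas phase, in electronic energy, above the complex of the two partners.

Two new bonds have to be made at two different pairs of carbons. Do they change together or one after the other? Along the path C5-C7 changes before C8-C6. The path runs in two stages through a single transition state, with no minimum between them. On the stretch itself, C5-C7 is half changed at 21% of the stretch of the path in which the bonds change, and C8-C6 is half changed at 63% of that stretch.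

Now follow the carbons C5 and C7, and C8 and C6, along the path. Look at C5-C7 and C8-C6 here: 25% of the way along the stretch of the path in which the bonds change, the electronic energy at B3LYP-D3(BJ)/def2-SVP in the gas phase lies 4.1 kcal/mol above the complex of the two partners; C8-C6 measures 2.77 Å (bond order 0.18), C5-C7 measures 1.67 Å (0.65).

Then C8-C6 is the bond to watch, the one that closes the ring: 74% of the way along that stretch, the energy lies at -14.0 kcal/mol; C8-C6 measures 2.09 Å (bond order 0.62), C5-C7 measures 1.51 Å (0.95).

The path goes on beyond the point at 74% of that stretch: the energy there is still 53.4 kcal/mol above the minimum at the product end of the path. The step as a whole carries a reaction energy of -67.4 kcal/mol at B3LYP-D3(BJ)/def2-SVP in the gas phase, in electronic energy, between the minima at the two ends of the path.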